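What is open to view before any calculation is the reaction as drawn, `C[N:5](C)[C:4](=[O:1])[C:6](C)(C)[C:9]#N>>C[C:6](C)=[C:4]=[O:1].C[N:5](C)[C:9]#N`, with its list of changing bonds, the level and the medium; every number of the calculation stays hidden. In the reactant, C4 carries O1, C6 and N5 with its two methyl groups, while C6 carries two further methyl groups and C9 of the cyano group. In the products, N5 is bonded to C9, and C6 and C4 stand with O1 in the separate molecule `C[C:6](C)=[C:4]=[O:1]`, next to `C[N:5](C)[C:9]#N`. So N5-C9 forms, C6-C9 breaks, N5-C4 breaks and C6-C4 rises to a double bond. The new N5-C9 bond joins the two ends of the chain N5, C4, C6, C9.

The forecaster pictured N5 swinging its lone pair onto C9 as C6-C9 and N5-C4 let go in one event. The forecaster thought C9 able to accept that lone pair. It reasoned that the approach of the nitrogen would have to be roughly side-on. The forecaster argued that the lost amide conjugation, the broken carbon-carbon bond and the cumulated product would all cost energy. It expected the two methyl groups on C6 to offer only limited help. The forecaster judged that these costs would all land in the barrier. The forecaster thought the products likely to lie uphill of the reactant, and it concluded that the saddle point should sit late. It guessed a length for the forming N5-C9 and another for the breaking C6-C9 on that picture.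

The height of the climb comes first. What follows is electronic energy at ωB97M-V/def2-TZVP on geometries from B3LYP-D3(BJ)/def2-SVP in the gas phase wherever nothing else is named, with each barrier counted from the minimum at the reactant end of the path. Passing from `CN(C)C(=O)C(C)(C)C#N` to the two products takes a barrier of 84.5 kcal/mol in electronic energy above the minimum at the reactant end of the path at ωB97M-V/def2-TZVP//B3LYP-D3(BJ)/def2-SVP in the gas phase. The blind forecast of 45.0 kcal/mol for the barrier in electronic energy above the minimum at the reactant end of the path at ωB97M-V/def2-TZVP//B3LYP-D3(BJ)/def2-SVP in the gas phase was 39.5 kcal/mol too low. The same path ends with a reaction energy in electronic energy between the minima at the two ends of the path at ωB97M-V/def2-TZVP//B3LYP-D3(BJ)/def2-SVP in the gas phase that comes to 39.2 kcal/mol.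

Next comes the geometry of the saddle point. Set against an N5-C9 distance of 1.33 Å at the product end of the path, the optimised saddle point has an N5-C9 distance of 1.47 Å at the transition state. The forecast of 1.90 Å for N5-C9 was 0.43 Å too long. The bond to the cyano carbon on the other side appears in the reactant with a C6-C9 distance of 1.47 Å at the reactant end of the path, and the saddle point has a C6-C9 distance of 2.05 Å at the transition state. The forecast of 2.10 Å for C6-C9 was 0.05 Å too long, which counts as a hit. The remaining breaking bond shows an N5-C4 distance of 1.37 Å at the reactant end of the path, then an N5-C4 distance of 1.68 Å at the transition state.

Lengths are one measure of these bonds, and electron counts are another. By bond order is meant the Wiberg bond order in the IAO basis, by charge the IAO charge, at B3LYP-D3(BJ)/def2-SVP. The computed structure has N5-C9 with a bond order of 0.87 at the transition state, C6-C9 with a bond order of 0.36 and N5-C4 with a bond order of 0.65. The bond order of N5-C4 at the transition state, 0.65, is larger than that of C6-C9, 0.36. At C4 the two bonds that stay in the departing fragment show C6-C4 with a bond order of 1.23 at the transition state and C4-O1 with a bond order of 1.83. Among the charges, the calculation sets a charge of -0.16 e on N5 at the reactant end of the path beside a charge of -0.04 e on N5 at the transition state. A second pair is a charge of -0.02 e on C6 at the reactant end of the path beside a charge of -0.14 e on C6 at the transition state. Measured against the two ends of the path, N5-C9 has covered 71% of the way to its product bond order, C6-C9 has covered 65% of the way to its product bond order and N5-C4 has covered 48% of the way to its product bond order. On average the three forming and breaking bonds stand at 61% of their change in bond order. That leaves the character of the saddle point as a whole. The blind forecast that the transition state would be late holds: this is a late transition state.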